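How high is the barrier of this step, and how far does the number differ from one level of theory to another?

Let us read the drawing together before we touch any energy: `COC[C:6](CC(C)C)=[O+:2][BH3-:1]>>COC[C@H:6](CC(C)C)[O:2][BH2:1]`. On the left, C6 carries a methoxymethyl group and an isobutyl group and is drawn with a double bond to O2. O2 has a formal plus charge and is bonded to the boron atom B1, which has a formal minus charge and three hydrogens, H1 among them. On the right, the former H1 stands on C6, and B1 keeps two hydrogens. The C6-H1 bond forms and the B1-H1 bond breaks. C6-O2 drops to a single bond.

The step drawn here, read from left to right, is a hydride shift from boron to carbon in the Lewis adduct of a borane and a carbonyl compound.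

Two questions are open now. How high is the saddle point between these two structures? And what does each level make of that same saddle point? The saddle point and the minima on both sides were optimised at B3LYP-D3(BJ)/def2-SVP in the gas phase. The levels B3LYP/6-31G(d) and ωB97X-D/def2-TZVP are single points on those structures. For the energies, here the level is B3LYP-D3(BJ)/def2-SVP in the gas phase, energies are told in electronic energy and a barrier is measured from the reactant at its lowest located minimum, save where something else is named. Taking the three levels side by side, one set of structures, the saddle point and the minima on both sides as optimised at B3LYP-D3(BJ)/def2-SVP, gives a barrier in electronic energy above the reactant at its lowest located minimum in the gas phase of 17.5 kcal/mol at B3LYP-D3(BJ)/def2-SVP, 17.6 kcal/mol at B3LYP/6-31G(d) and 15.7 kcal/mol at ωB97X-D/def2-TZVP.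

Now the step as a whole, from `[BH3-][O+]=C(COC)CC(C)C` to `BO[C@H](COC)CC(C)C`. The calculation finds a -31.5 kcal/mol reaction energy between the reactant and the product, each at its lowest located minimum, in electronic energy at B3LYP-D3(BJ)/def2-SVP in the gas phase. Beside it stands a -32.1 kcal/mol reaction energy between the reactant and the product, each at its lowest located minimum, in electronic energy at B3LYP/6-31G(d)//B3LYP-D3(BJ)/def2-SVP in the gas phase. The third entry is a -32.5 kcal/mol reaction energy between the reactant and the product, each at its lowest located minimum, in electronic energy at ωB97X-D/def2-TZVP//B3LYP-D3(BJ)/def2-SVP in the gas phase.

Last, let us set each single-point barrier against the barrier from the level that produced the structures, taking the levels in the order we have used so far. In electronic energy in the gas phase, the change from B3LYP-D3(BJ)/def2-SVP to B3LYP/6-31G(d)//B3LYP-D3(BJ)/def2-SVP moves the barrier, counted from the reactant at its lowest located minimum, by 0.1 kcal/mol: the two values count as about the same. Turning to the remaining level, in electronic energy in the gas phase, the change from B3LYP-D3(BJ)/def2-SVP to ωB97X-D/def2-TZVP//B3LYP-D3(BJ)/def2-SVP lowers the barrier, counted from the reactant at its lowest located minimum, by 1.8 kcal/mol.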